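Start at the reactant end of the path, before any bond has started to change. Two molecules are present, each still intact. The reaction as drawn is `C[S:2]c1ccc(Cl)cc1.C[C:7](=[O:4])[O:1][OH:6]>>C[S@:2](c1ccc(Cl)cc1)=[O:6].C[C:7]([OH:4])=[O:1]`. As drawn, from left to right, this step is an oxidation of a sulfide or thiophene at sulfur by a peracid.

I read it the way I read any scheme, atom by atom, tallying what goes on and what comes off. The sulfide is `C[S:2]c1ccc(Cl)cc1`. Its sulfur, S2, carries two groups: a methyl group and a benzene ring with a chlorine at the position opposite S2. S2 has no oxygen on it at this end of the path. The peracid is `C[C:7](=[O:4])[O:1][OH:6]`. Its C7 carries a methyl group, is double-bonded to the carbonyl oxygen O4, and is single-bonded to O1. O1 is joined to O6 through the peroxide link, and O6 carries the hydrogen H6.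

Now the other side of the arrow. S2-O6 forms, which puts the outer oxygen of the peroxide link onto sulfur. O6-O1 breaks, so the peroxide link is gone. O6-H6 breaks as well, and H6-O4 forms: the hydrogen passes from O6 to the old carbonyl oxygen O4. That makes two bonds that form and two that break. At C7 the drawing shows a swap: O1-C7 rises to a double bond and C7-O4 drops to a single bond, so the carbonyl now sits on O1 and the hydroxyl on O4.

The products are `C[S@@:2](=[O:6])c1ccc(Cl)cc1`, a sulfoxide, and `C[C:7](=[O:1])[OH:4]`, acetic acid. In the sulfoxide, S2 bears the methyl group, the chlorine-bearing ring and O6, and the drawing gives that sulfur a defined configuration. The new bond to O6 is drawn as a double bond. The methyl group on C7, the methyl group on S2 and the ring with its chlorine come through unchanged. Every atom of the two reactants is accounted for in the two products, and all of these changes belong to the same step.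

Energies are electronic, at B3LYP-D3(BJ)/def2-SVP in the gas phase, counted from the complex of the two partners; how far a bond has come means the share made of its change in Wiberg bond order between the path's two ends. The barrier comes to 17.4 kcal/mol, the reaction energy to -34.8 kcal/mol. At the saddle point S2-O6 measures 2.13 Å (bond order 0.46), H6-O4 measures 1.64 Å (bond order 0.15), O6-H6 measures 1.01 Å (bond order 0.71) and O6-O1 measures 1.85 Å (bond order 0.49). 28%: so far, on the mean, the four forming and breaking bonds have come at the saddle point; over 74 steps of the class, computed alike, the median is 26%, and the middle eight tenths run from 22% to 32%: this step lies inside that span. Up to a reaction energy of -41.7 kcal/mol, their median, these steps make up the more downhill half, with saddle points at a median of 24%; the other half at 28%: in this class the bonds have come less far at the saddle points of the more downhill steps; this step is of the less downhill half. Over 116 classes computed alike the classes' saddle points lie at a median of 27% in the most downhill third of the classes, by their median reaction energies (-107.7 kcal/mol to -31.9 kcal/mol), of 40% in the middle third and of 51% in the third at the uphill end (-6.0 kcal/mol to +37.8 kcal/mol); this step's class, at -41.7 kcal/mol, stands in the first third; for related steps textbooks know this direction, the more downhill the earlier the saddle point, as the Hammond postulate. Eight of ten or more of the steps of this step's class keep within 6 points of its median; allow for as much on a next step of the class; less far the more downhill that next step is. A basis as small as def2-SVP describes oxidised sulfur poorly. For steps of this kind the more reliable ωB97M-V/def2-TZVP puts the reaction energy about 10 kcal/mol lower than B3LYP-D3(BJ)/def2-SVP does, which would make it about -45 kcal/mol for this step. At ωB97M-V/def2-TZVP the median reaction energy for this step's class would be about -52 kcal/mol in place of -41.7 kcal/mol.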